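Both reactions join an azide to the same alkyne, `N#C[C:9]#[C:7]C#N`, a chain of four carbons capped by two nitrogens, in which C9 and C7 are the triple-bonded pair and each bears a cyano group. The 4-cyanophenyl member is drawn as `N#Cc1ccc([N:1]=[N+:8]=[N-:2])cc1.N#C[C:9]#[C:7]C#N>>N#Cc1ccc(-[n:1]2[n:8][n:2][c:7](C#N)[c:9]2C#N)cc1`, and the ethyl member as `CC[N:1]=[N+:8]=[N-:2].N#C[C:9]#[C:7]C#N>>CC[n:1]1[n:8][n:2][c:7](C#N)[c:9]1C#N`. The one change stands on N1: a 4-cyanophenyl group in one member, an ethyl group in the other. N1 is itself a reacting atom, and the varied group is bonded directly to it. N1-C9 forms at that end of the azide and N2-C7 forms at the other end, while N8 stands between them and takes no new bond. Each product is drawn as a five-membered ring of three nitrogens and two carbons, with a cyano group on each ring carbon and the varied group on a ring nitrogen.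

The forecaster expected the azide to donate electron density into the alkyne, and it reasoned that the barrier would depend on how well the azide could do this. The forecaster reasoned that the ethyl group would raise the azide's filled orbital and make it a better donor. It reasoned that the para cyano group would draw density out of the ring and out of the azide. It expected a distortion cost for the aryl member as well, from conjugation lost as the azide bends. The forecaster concluded that the ethyl member would have the lower barrier, by a margin that it put into a number.

Unless the sentence names something else, read every energy as electronic energy at ωB97M-V/def2-TZVP on geometries from B3LYP-D3(BJ)/def2-SVP in the gas phase and every barrier as measured from the separated molecules. The blind forecast that the ethyl member would have the lower barrier holds: the barrier in electronic energy above the separated molecules at ωB97M-V/def2-TZVP//B3LYP-D3(BJ)/def2-SVP in the gas phase for the ethyl member, 13.2 kcal/mol, is lower than that for the 4-cyanophenyl member, 18.1 kcal/mol. The blind forecast of 2.0 kcal/mol for the gap by which the ethyl member would lie below the other, both barriers taken in electronic energy above the separated molecules at ωB97M-V/def2-TZVP//B3LYP-D3(BJ)/def2-SVP in the gas phase, came out 2.9 kcal/mol too small. From one member to the other, the barrier in electronic energy above the separated molecules at ωB97M-V/def2-TZVP//B3LYP-D3(BJ)/def2-SVP in the gas phase of the 4-cyanophenyl member lies 4.9 kcal/mol above that of the ethyl member.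

Attention turns to the two transition states. Charges are IAO charges and bond orders are Wiberg bond orders in the IAO basis, at B3LYP-D3(BJ)/def2-SVP. The transition state is early in both members. The group on N1 directs attention to N1-C9, with N2-C7 opposite it: how far has each come, and what charge sits on the reacting atoms? The two members are about the same in the mean share of their change in bond order that the two forming bonds have made, the charge on N1, the charge on C9 and the charge on C7, all at the transition state. For N2 the calculation has N2 with a charge of -0.12 e at the transition state of the ethyl member, beside N2 with a charge of -0.10 e at the transition state of the 4-cyanophenyl member.

How evenly do the two forming bonds change? The synchronicity at the transition state of the ethyl member, 0.87, is smaller than that at the transition state of the 4-cyanophenyl member, 0.99. At the transition state of the 4-cyanophenyl member, N1-C9 and N2-C7 are about equally far along.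

The step ends at the ring-closed products, and the reaction energy in electronic energy between the separate, relaxed molecules of the two sides at ωB97M-V/def2-TZVP//B3LYP-D3(BJ)/def2-SVP in the gas phase for the ethyl member, -77.2 kcal/mol, is lower than that for the 4-cyanophenyl member, -68.4 kcal/mol. One further pair of barriers stands beside these figures: the barrier in electronic energy above the separated molecules at B3LYP-D3(BJ)/def2-SVP in the gas phase for the ethyl member, 9.6 kcal/mol, is lower than that for the 4-cyanophenyl member, 14.3 kcal/mol.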